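Take the drawing in front of you and read off what sits on and next to the reacting atoms: `N#Cc1cccc([C:5]2=[CH:4][CH2:8]O[CH2:1]2)c1>>N#Cc1cccc(-[c:5]2[cH:4][cH:8]o[cH:1]2)c1.[H][H]`. As drawn, from left to right, this step is a loss of dihydrogen from a five-membered ring (a 1,4-elimination across the ring).

What is the reactant? It is a five-membered ring of four carbons and one oxygen, with a substituent on one ring carbon. Walk round it from the oxygen. C8 is bonded to the ring oxygen and carries two hydrogens, one of them named H8. Its neighbour C4 carries one hydrogen and shares the ring's carbon-carbon double bond, C4-C5, with C5. C5 carries no hydrogen; it bears a benzene ring, and that benzene ring has a cyano group in the meta position. C1 joins C5 to the oxygen, and it too carries two hydrogens, one of them named H1.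

Which hydrogens leave? H8 leaves from C8 and H1 leaves from C1, and these are the two ring carbons on either side of the oxygen. The H8-C8 bond breaks, the C1-H1 bond breaks, and the H8-H1 bond forms, which gives dihydrogen as the second product. What happens to the carbons of the ring? C8-C4 rises to a double bond, C5-C1 rises to a double bond, and C4-C5 drops to a single bond.

What do you get? A furan ring, `N#Cc1cccc(-[c:5]2[cH:4][cH:8]o[cH:1]2)c1`, in which C8 and C1 each bear one hydrogen, with the benzene ring and its cyano group on C5 as drawn in the reactant.

The geometries come from B3LYP-D3(BJ)/def2-SVP; the barriers, electronic energies in the gas phase, count from the reactant at its lowest located minimum. 51.3 kcal/mol at B3LYP-D3(BJ)/def2-SVP, 53.0 kcal/mol at B3LYP-D3(BJ)/def2-TZVP: this step's barrier moves by +1.7 kcal/mol between the two. Its class, 149 steps computed alike, has a median of +0.9 kcal/mol for that change, with eight of ten from +0.3 kcal/mol to +1.7 kcal/mol: this step lies at the upper edge of that span. What to allow for on a next step of this class computed alike: 0.8 kcal/mol around the barrier at B3LYP-D3(BJ)/def2-SVP with the class's median added, as in eight of ten or more of these steps. For this step too the sum came within the allowance: 52.2 kcal/mol, 0.8 kcal/mol from its barrier at B3LYP-D3(BJ)/def2-TZVP.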